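In `C/[CH:9]=[CH:2]/[CH:4]=[C:1](/Cl)[CH3:5]>>C[CH2:9]/[CH:2]=[CH:4]\[C:1](Cl)=[CH2:5]` the bond H5-C5 has to break and the bond H5-C9 has to form. H5 leaves the methyl carbon C5, which stands on C1 beside the chlorine, and arrives at C9, the carbon that carries the other methyl group. The double bonds shift with it: C5-C1 rises to a double bond, C4-C2 rises to a double bond, C1-C4 drops to a single bond and C2-C9 drops to a single bond. As drawn, from left to right, this step is a [1,5]-sigmatropic hydrogen shift.

What does it cost to carry H5 across? One saddle point lies between the two ends, and its height can be quoted in several ways. Three questions stand open: how high the saddle point lies, how the figure moves with the kind of energy, and how it moves with the method.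

How high, then? Here the level is ωB97M-V/def2-TZVP//B3LYP-D3(BJ)/def2-SVP in the gas phase, energies are told in electronic energy and a barrier is measured from the reactant at its lowest located minimum, save where something else is named. The calculation finds a barrier of 42.3 kcal/mol in electronic energy above the reactant at its lowest located minimum at ωB97M-V/def2-TZVP//B3LYP-D3(BJ)/def2-SVP in the gas phase.

What happens when the bare electronic energy gives way to the other kinds? With zero-point energy the climb comes out as a barrier of 39.6 kcal/mol in electronic energy with zero-point energy above the reactant at its lowest located minimum at ωB97M-V/def2-TZVP//B3LYP-D3(BJ)/def2-SVP in the gas phase. Enthalpy brings a barrier of 38.9 kcal/mol in enthalpy above the reactant at its lowest located minimum at ωB97M-V/def2-TZVP//B3LYP-D3(BJ)/def2-SVP in the gas phase. The free energy of activation is the difference in free energy between the transition state and the reactant, the quantity that enters a rate expression. The harmonic treatment gives a barrier of 40.5 kcal/mol in free energy (harmonic, 1 atm) above the reactant at its lowest located minimum at ωB97M-V/def2-TZVP//B3LYP-D3(BJ)/def2-SVP in the gas phase. Treating the low modes after Grimme gives a barrier of 40.5 kcal/mol in free energy (low modes after Grimme, 1 atm) above the reactant at its lowest located minimum at ωB97M-V/def2-TZVP//B3LYP-D3(BJ)/def2-SVP in the gas phase. What does the standard state do? The harmonic treatment now gives a barrier of 40.5 kcal/mol in free energy (harmonic, 1 M) above the reactant at its lowest located minimum at ωB97M-V/def2-TZVP//B3LYP-D3(BJ)/def2-SVP in the gas phase. The low-mode treatment gives a barrier of 40.5 kcal/mol in free energy (low modes after Grimme, 1 M) above the reactant at its lowest located minimum at ωB97M-V/def2-TZVP//B3LYP-D3(BJ)/def2-SVP in the gas phase.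

Does the height depend on the method that supplies the energy? The structures stay as they are. Keeping the structures of the saddle point and of the minima on both sides as B3LYP-D3(BJ)/def2-SVP gave them, the barrier in electronic energy above the reactant at its lowest located minimum in the gas phase is 39.3 kcal/mol at B3LYP-D3(BJ)/def2-SVP, 42.1 kcal/mol at B3LYP/6-31G(d), 40.6 kcal/mol at B3LYP-D3(BJ)/6-31G(d) and 42.3 kcal/mol at ωB97M-V/def2-TZVP. Each of the next two shifts counts from the method that gave the geometry. In electronic energy in the gas phase, the change from B3LYP-D3(BJ)/def2-SVP to B3LYP/6-31G(d)//B3LYP-D3(BJ)/def2-SVP raises the barrier, counted from the reactant at its lowest located minimum, by 2.8 kcal/mol. In electronic energy in the gas phase, the change from B3LYP-D3(BJ)/def2-SVP to B3LYP-D3(BJ)/6-31G(d)//B3LYP-D3(BJ)/def2-SVP raises the barrier, counted from the reactant at its lowest located minimum, by 1.3 kcal/mol.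

Where does the step lead? The path carries a reaction energy that comes to 4.5 kcal/mol in electronic energy between the minima at the two ends of the path at B3LYP-D3(BJ)/def2-SVP in the gas phase. The step has a reaction energy that comes to 3.6 kcal/mol in electronic energy between the minima at the two ends of the path at ωB97M-V/def2-TZVP//B3LYP-D3(BJ)/def2-SVP in the gas phase.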